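The forecaster worked from the drawings: the two starting molecules, the product, the bonds that change, the level of theory and the medium. It saw no energy, no distance and no bond order from the calculation. The step as drawn runs `C[C:4](=[CH2:6])/[CH:3]=[CH:1]/Cl.O=[N+]([O-])[C:5]#[C:2]C(F)(F)F>>C[C:4]1=[CH:3][C@H:1](Cl)[C:5]([N+](=O)[O-])=[C:2](C(F)(F)F)[CH2:6]1`. As drawn, from left to right, this step is a Diels-Alder reaction with an alkyne as the dienophile. Partner A is `[CH2:6]=[C:4](C)/[CH:3]=[CH:1]/Cl`, which bears C1, C3, C4 and C6, and partner B is `O=[N+]([O-])[C:5]#[C:2]C(F)(F)F`, which bears C2 and C5.

Read the drawing the way you would read any route. Partner A is a chain of four carbons, C6, C4, C3 and C1, with double bonds at C6-C4 and C3-C1. C6 is a bare methylene end, C4 carries a methyl group, and C1 carries a chlorine and one hydrogen. Partner B is a triple bond between C5 and C2, with the nitro group on C5 and the trifluoromethyl group on C2. Two bonds form, C6-C2 and C1-C5, and they close a six-membered ring. C4-C3 rises to a double bond, while C6-C4 and C3-C1 each drop to a single bond. C2-C5 is drawn triple on the left and double on the right.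

The forecaster reasoned that the nitro group and the trifluoromethyl group would make partner B strongly electron-poor. It reasoned that the nitro group would conjugate through the triple bond and make the remote carbon, C2, the most electrophilic site. The forecaster thought that the methyl group on C4 and the chlorine on C1 would both enlarge the orbital coefficient at C6, and that C6 would be the nucleophilic end. The forecaster concluded that C6-C2 would be well advanced at the transition state. It expected C1-C5 to be much longer, since that bond would join the two most substituted carbons and bring the chlorine close to the nitro group. The forecaster reasoned that a small orbital gap between the partners would keep the barrier down. It judged that trading two pi bonds for two sigma bonds would release a lot of energy, and that the transition state would come early with both forming bonds still long. The forecaster guessed a figure for the barrier and one for each forming bond.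

Now to the calculation. The level is ωB97M-V/def2-TZVP//B3LYP-D3(BJ)/def2-SVP in the gas phase, the energies are given in electronic energy with zero-point energy and a barrier is counted from the separated molecules, unless something else is named. The first thing a chemist asks is how high the pass is. The calculation gives a barrier that comes to 9.3 kcal/mol in electronic energy with zero-point energy above the separated molecules at ωB97M-V/def2-TZVP//B3LYP-D3(BJ)/def2-SVP in the gas phase. The blind forecast of 14.0 kcal/mol for the barrier in electronic energy with zero-point energy above the separated molecules at ωB97M-V/def2-TZVP//B3LYP-D3(BJ)/def2-SVP in the gas phase was 4.7 kcal/mol too high. The two molecules pay a price to reach the saddle point: the electronic distortion energy of partner A at B3LYP-D3(BJ)/def2-SVP in the gas phase, 10.3 kcal/mol, and that of partner B, 11.1 kcal/mol, are about the same. In that shape the two partners have an electronic interaction energy of -19.8 kcal/mol between the two distorted partners at the transition state at B3LYP-D3(BJ)/def2-SVP in the gas phase.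

Next comes the shape of the saddle point itself. At the methylene end of partner A the optimised structure has a C6-C2 distance of 2.18 Å at the transition state. The forecast of 2.15 Å for C6-C2 was 0.03 Å too short, which counts as a hit. The same structure also has a C1-C5 distance of 2.66 Å. The forecast of 2.60 Å for C1-C5 was 0.06 Å too short, which counts as a hit. For comparison, the finished ring has a C6-C2 distance of 1.50 Å at the product end of the path and a C1-C5 distance of 1.49 Å.

How far has each bond come at the saddle point? Charges are IAO charges and bond orders are Wiberg bond orders in the IAO basis, at B3LYP-D3(BJ)/def2-SVP. The chain of partner A shows C4-C3 with a bond order of 1.23 at the transition state, C6-C4 with a bond order of 1.51 and C3-C1 with a bond order of 1.64. The former triple bond shows C2-C5 with a bond order of 2.41. The new bonds show C6-C2 with a bond order of 0.31 and C1-C5 with a bond order of 0.12. The saddle point carries a single imaginary frequency of 244i cm-1. Of the stretching of the two forming bonds in the imaginary mode, C6-C2 makes up 83%. C6-C2 stands at 30% of its change in bond order at the transition state, and C1-C5 stands at 12% of its change in bond order. The pair of new bonds has a synchronicity of 0.55 at the transition state. The two forming bonds have made 21% of their change in bond order on average at the transition state. The blind forecast that the transition state would be early holds: the saddle point is early.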